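`c1c[c:8]([N:6]=[N+:4]=[N-:5])[n:3]cn1>>c1c[c:8]2[n:6][n:4][n:5][n:3]2cn1`

`Clc1c[c:8]([N:6]=[N+:4]=[N-:5])[n:3]cn1>>Clc1c[c:8]2[n:6][n:4][n:5][n:3]2cn1`

Read from left to right, both reactions drawn here are of one class: each is an azide-tetrazole ring closure.

Note to self: the reacting core is identical in both. The hydrogen member and the chloro member each start from a pyrimidine, a six-membered ring with two ring nitrogens, carrying an azide chain on ring carbon C8. Going out from the ring, the chain runs N6, then central N4, then terminal N5. N3 is the ring nitrogen bonded directly to C8. In both reactions terminal N5 bonds to N3, so N3-N5 forms. That is the one new bond, and no bond breaks as drawn. C8-N6 gains double-bond character. The formal charges on N4 and N5 are gone in the drawn products.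

The one change: the chloro member has a chlorine atom where the hydrogen member has a hydrogen. It sits on a ring carbon bonded to neither C8 nor N3, with one ring carbon between it and C8, which puts it further off from the reacting atoms. Each product has a five-membered tetrazole ring fused to the pyrimidine. C8 and N3 are the shared atoms, and N6, N4 and N5 complete the new ring. The chloro member's product keeps its chlorine on the same ring carbon.

Two barriers that lie 1.0 kcal/mol or less apart count as too close to call; either member's barrier starts from the reactant at its lowest located minimum; the geometries come from B3LYP-D3(BJ)/def2-SVP for both levels; the barriers are given in electronic energy, in the gas phase.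

The barriers at B3LYP/def2-SVP are 21.6 kcal/mol for the hydrogen member and 22.9 kcal/mol for the chloro member; the gap is 1.3 kcal/mol, and the lower barrier is the hydrogen member's.

The hydrogen member's barrier stands at 21.0 kcal/mol and the chloro member's at 22.3 kcal/mol at B3LYP-D3(BJ)/def2-SVP; between the two lies a gap of 1.3 kcal/mol, the hydrogen member being the lower.

Between B3LYP/def2-SVP and B3LYP-D3(BJ)/def2-SVP the two barriers move by -0.6 kcal/mol (the hydrogen member) and -0.6 kcal/mol (the chloro member): taken as the chloro member's barrier less the hydrogen member's, the gap is +1.3 kcal/mol before the change and after, the same to the tenth.

Over 424 counted pairs, made of 368 reactions of this class, 0.6 kcal/mol is the median size of a barrier's move and 0.1 kcal/mol that of a gap's; eight of ten gaps move by 0.1 kcal/mol or less; where the gap is called at B3LYP/def2-SVP, in 86 pairs, the order holds at B3LYP-D3(BJ)/def2-SVP in 79, turns in none and is too close to call in 7; the count takes in this pair too.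

Should a further pair of this class come up, the gap at B3LYP/def2-SVP stands for the gap at B3LYP-D3(BJ)/def2-SVP, give or take 0.1 kcal/mol in eight cases of ten; against a gap's 0.1 kcal/mol, a barrier's own median move is 0.6 kcal/mol: twice as much or more; what is counted is what the change of level does to a pair's gap, not the error of either level.

Worked on this pair: a move of 0.0 kcal/mol, within the allowance of 0.1 kcal/mol; the order of the two holds, with the hydrogen member the lower at B3LYP/def2-SVP as at B3LYP-D3(BJ)/def2-SVP.

How often such an estimate holds was counted on some computed cases of the class; for further cases it may hold less often.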